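Note to self on the allylboron case: `CO[B:3](OC)[CH2:7]/[CH:2]=[CH:1]/c1cccc(F)c1>>CO[B:3](OC)[C@@H:1](c1cccc(F)c1)[CH:2]=[CH2:7]`.

On seeing these structures the forecaster pictured boron sliding across the allyl system from C7 to C1. As drawn, from left to right, this step is a 1,3-borotropic shift of an allylboron compound. Reading the drawing: B3 carries two methoxy groups and starts on the methylene end C7, while C1 bears the fluorinated aryl ring and a hydrogen. Across the arrow, B3-C7 breaks and B3-C1 forms. C2-C1 drops to a single bond and C7-C2 rises to a double bond. The product ends in a terminal vinyl group, and C1 is now a stereocentre holding boron, the ring, C2 and that hydrogen.

The forecaster pictured boron bridging C1 and C7 at the transition state, with its empty p orbital overlapping the pi system. It reasoned that the two methoxy groups would feed lone-pair density into that same orbital. The forecaster concluded that such a boron would be a poor migrating Lewis acid, and it expected a barrier above that of a simple borane. The forecaster judged the reactant to be the more stable end because its double bond would be conjugated with the aryl ring. It reasoned that the product would have only an isolated vinyl group. The step should then be uphill, and the transition state should lean toward the product. The forecaster concluded that the transition state would be late. It expected both bonds to boron to be partial there, with the forming B3-C1 somewhat shorter than the breaking B3-C7.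

How high is the climb? Barriers are counted from the minimum at the reactant end of the path; unless something else is named they are given in electronic energy, in the gas phase, at PBE0-D3(BJ)/def2-TZVP//B3LYP-D3(BJ)/def2-SVP. On the medium, going from the gas phase to the SMD (solvation model based on density) continuum model of toluene at B3LYP-D3(BJ)/def2-SVP, in electronic energy, moves the barrier, counted from the reactant at its lowest located minimum, by 0.2 kcal/mol, which counts as about the same. A second comparison: going from the gas phase to the SMD (solvation model based on density) continuum model of acetonitrile at B3LYP-D3(BJ)/def2-SVP, in electronic energy, moves the barrier, counted from the reactant at its lowest located minimum, by 0.4 kcal/mol, which counts as about the same. In the calculation, with the saddle point and the minima on both sides kept as optimised at B3LYP-D3(BJ)/def2-SVP, the barrier in electronic energy above the minimum at the reactant end of the path in the gas phase comes to 42.6 kcal/mol at B3LYP-D3(BJ)/def2-SVP, 43.5 kcal/mol at B3LYP-D3(BJ)/6-31G(d), 39.0 kcal/mol at M06-2X/6-31G(d), 38.1 kcal/mol at PBE0-D3(BJ)/def2-SVP and 39.7 kcal/mol at PBE0-D3(BJ)/def2-TZVP. The blind forecast of 32.0 kcal/mol for the barrier in electronic energy above the minimum at the reactant end of the path at PBE0-D3(BJ)/def2-TZVP//B3LYP-D3(BJ)/def2-SVP in the gas phase was 7.7 kcal/mol too low. The step as a whole carries a reaction energy of 5.9 kcal/mol in electronic energy between the minima at the two ends of the path at PBE0-D3(BJ)/def2-TZVP//B3LYP-D3(BJ)/def2-SVP in the gas phase.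

What does the transition state look like? It has a single imaginary frequency of 494i cm-1, and the path has a single stage. Distances next. The ends of the path anchor the two boron-carbon bonds, with B3-C7 at 1.59 Å at the reactant end of the path and B3-C1 at 1.60 Å at the product end of the path. The forming bond comes in with B3-C1 at 1.90 Å at the transition state. The forecast of 2.08 Å for B3-C1 was 0.18 Å too long. For the breaking bond the optimised structure has B3-C7 at 1.94 Å. The forecast of 2.18 Å for B3-C7 was 0.24 Å too long. Side by side, B3-C7 at the transition state, 1.94 Å, is longer than B3-C1, 1.90 Å.

Charges are IAO charges and bond orders are Wiberg bond orders in the IAO basis, at B3LYP-D3(BJ)/def2-SVP. The two bonds to boron stand at a bond order of 0.46 for B3-C1 at the transition state and a bond order of 0.44 for B3-C7. In the carbon frame the computed values are a bond order of 1.34 for C7-C2 and a bond order of 1.20 for C2-C1. For the charges, boron has 0.50 e on B3 at the reactant end of the path and 0.51 e on B3 at the transition state. The methylene end has -0.41 e on C7 at the reactant end of the path and -0.34 e on C7 at the transition state. The benzylic carbon has -0.16 e on C1 at the reactant end of the path and -0.23 e on C1 at the transition state.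

How far have the bonds come? B3-C1 has made 49% of its change in bond order, and B3-C7 has made 54% of its change in bond order. The two forming and breaking bonds have made 52% of their change in bond order on average. The blind forecast that the transition state would be late does not hold: this is a central transition state.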